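What does "the barrier" of the step `O=[C:9]=[C:5](Cl)Cl.CC(C)(C)[C:2]#[CH:3]>>CC(C)(C)[C:2]1=[CH:3][C:5](Cl)(Cl)[C:9]1=O` amount to, given that one saddle point can be quoted as several different numbers?

Two bonds have to form, C5-C3 and C9-C2, and none is drawn as breaking. C5-C9 drops to a single bond, and C2-C3 is drawn triple on the left and double on the right. C2 carries the tert-butyl group, C3 carries a hydrogen, C5 carries two chlorine atoms and C9 carries the oxygen. The product holds a four-membered ring. The step drawn here, read from left to right, is a [2+2] cycloaddition of a ketene with an alkyne to a cyclobutenone.

Three questions stay open. How high is the saddle point? What becomes of that height as one kind of energy gives way to the next? From which starting point is it counted?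

What follows is electronic energy at ωB97M-V/def2-TZVP on geometries from B3LYP-D3(BJ)/def2-SVP in the gas phase wherever nothing else is named, with each barrier counted from the separated molecules. On that footing the calculation finds a 17.2 kcal/mol barrier in electronic energy above the separated molecules at ωB97M-V/def2-TZVP//B3LYP-D3(BJ)/def2-SVP in the gas phase. Zero-point energy comes next, and with it the step has a 17.5 kcal/mol barrier in electronic energy with zero-point energy above the separated molecules at ωB97M-V/def2-TZVP//B3LYP-D3(BJ)/def2-SVP in the gas phase. Enthalpy brings a 17.0 kcal/mol barrier in enthalpy above the separated molecules at ωB97M-V/def2-TZVP//B3LYP-D3(BJ)/def2-SVP in the gas phase. The harmonic treatment of free energy gives a 29.8 kcal/mol barrier in free energy (harmonic, 1 atm) above the separated molecules at ωB97M-V/def2-TZVP//B3LYP-D3(BJ)/def2-SVP in the gas phase. Treating the low modes after Grimme gives a 30.5 kcal/mol barrier in free energy (low modes after Grimme, 1 atm) above the separated molecules at ωB97M-V/def2-TZVP//B3LYP-D3(BJ)/def2-SVP in the gas phase.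

The standard state of a free energy for dissolved molecules is the fixed reference concentration to which each species is referred, in place of a fixed reference pressure. With that reference, the harmonic treatment yields a 27.9 kcal/mol barrier in free energy (harmonic, 1 M) above the separated molecules at ωB97M-V/def2-TZVP//B3LYP-D3(BJ)/def2-SVP in the gas phase. The Grimme treatment yields a 28.6 kcal/mol barrier in free energy (low modes after Grimme, 1 M) above the separated molecules at ωB97M-V/def2-TZVP//B3LYP-D3(BJ)/def2-SVP in the gas phase.

Where else can the count begin? The step then has a 21.3 kcal/mol barrier in electronic energy above the complex of the two partners at ωB97M-V/def2-TZVP//B3LYP-D3(BJ)/def2-SVP in the gas phase. For the free energy with Grimme's low modes, the same start gives a 22.8 kcal/mol barrier in free energy (low modes after Grimme, 1 atm) above the complex of the two partners at ωB97M-V/def2-TZVP//B3LYP-D3(BJ)/def2-SVP in the gas phase. How far apart do the two starting points lie? Counted from the complex of the two partners the barrier in electronic energy at B3LYP-D3(BJ)/def2-SVP in the gas phase is 6.8 kcal/mol higher than counted from the separated molecules. The depth of the complex is no sharp number here: in a double-zeta basis close partners borrow each other's basis functions, and that lowers both the complex and the transition state by a few kcal/mol against the separated molecules.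

Where does the step lead? The step has a reaction energy of -52.6 kcal/mol in electronic energy between the minima at the two ends of the path at ωB97M-V/def2-TZVP//B3LYP-D3(BJ)/def2-SVP in the gas phase. The same path shows a reaction energy of -52.4 kcal/mol in electronic energy between the minima at the two ends of the path at B3LYP-D3(BJ)/def2-SVP in the gas phase.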